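`C[C:3]#[CH:1].Fc1c(F)c(F)c([S:6][OH:7])c(F)c1F>>C[C:3](=[CH2:1])[S@:6](c1c(F)c(F)c(F)c(F)c1F)=[O:7]`

`C[C:3]#[CH:1].C1CCC([S:6][OH:7])C1>>C[C:3](=[CH2:1])[S@:6](C1CCCC1)=[O:7]`

The pair shown is made of two reactions of a single class: from left to right as drawn, a syn addition of a sulfenic acid to an alkyne over five centres, giving the vinyl sulfoxide each time.

The single change between the two reactions is the group on S6: a pentafluorophenyl group in the pentafluorophenyl member, a cyclopentyl group in the cyclopentyl member. The pentafluorophenyl group is a six-membered carbon ring with five fluorine atoms, one on every ring carbon but the one bonded to S6; the cyclopentyl group is a saturated five-membered carbon ring, bonded to S6 through one ring carbon. On the left-hand side of each member stand two separate molecules: the alkyne, with C1 at its terminal position and C3 bearing a methyl group, and the sulfenic acid, in which S6 is bonded to O7 and O7 to H7. On the right-hand side stands one molecule, the vinyl sulfoxide, with C1 a methylene end and S6 bonded to C3 and O7. Two bonds are new on the right-hand side, C1-H7 and C3-S6, and O7-H7 is gone. C1-C3 is drawn triple on the left-hand side and double on the right-hand side; the sulfur-oxygen bond is drawn single on the left-hand side and double on the right-hand side. On both sides of both members, the changed group stands directly on an atom whose bonds change.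

The four reaction energies are electronic energies, computed at B3LYP-D3(BJ)/def2-SVP; in the solvent model no structure is relaxed again: reactants and products stand as optimised in the gas phase; one definition serves both members: right-hand side less left-hand side, taken between the separate, relaxed molecules of the two sides; a difference of 1.0 kcal/mol or less is too close to call; above that, the lower reaction energy is the more negative or less positive one.

The pentafluorophenyl member's reaction energy in the gas phase amounts to -21.5 kcal/mol, the cyclopentyl member's to -27.5 kcal/mol; the two differ by 6.0 kcal/mol, with the cyclopentyl member the lower.

The pentafluorophenyl member has a reaction energy of -21.1 kcal/mol in a conductor-like polarizable continuum model of toluene, the cyclopentyl member one of -26.8 kcal/mol; the cyclopentyl member's reaction energy is the lower of the two, by 5.7 kcal/mol.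

Run the cyclopentyl member's reaction forwards and the pentafluorophenyl member's backwards, on paper: the energy of that exchange is the cyclopentyl member's reaction energy less the pentafluorophenyl member's.

Between the gas phase and the conductor-like model of toluene the shifts in reaction energy are +0.4 kcal/mol for the pentafluorophenyl member, +0.7 kcal/mol for the cyclopentyl member; the difference was -6.0 kcal/mol and becomes -5.7 kcal/mol: a change of 0.3 kcal/mol.

In this class, where 217 pairs of 172 reactions are counted, a pair's difference changes by a median of 0.3 kcal/mol, against 0.5 kcal/mol for a reaction energy alone, both as sizes; in eight pairs out of ten the change is 0.5 kcal/mol or less; 144 pairs can be ranked in the gas phase, and in the conductor-like model of toluene the ranking is unchanged in 137, reversed in none and lost, as too close, in 7; this pair was itself counted.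

If a further pair from the class is to be judged, the difference in the conductor-like model of toluene can be put equal to the one in the gas phase, a rule that is off by 0.5 kcal/mol or less eight times out of ten; the ranking is kept in 137 of 144 ranked pairs; the 0.3 kcal/mol of a difference compares with 0.5 kcal/mol for a reaction energy on its own: larger, though not double; whether the continuum model is right in itself, these counts do not say.

In this pair the difference changes by 0.3 kcal/mol, within the rule's 0.5 kcal/mol; the ranking is the same both times: the cyclopentyl member lies lower in the gas phase and in the conductor-like model of toluene.

How often such an estimate holds was counted on some computed cases of the class; for further cases it may hold less often.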